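Start with what is drawn. In `Cc1ccc([C@@H:4]([C:2]#[CH:3])[O:1][CH:9]=[CH2:6])cc1` the carbon C4 carries three different groups: the para-methylphenyl ring, the terminal alkyne C2-C3, and the ether oxygen O1. O1 in turn is tied to a vinyl group, C9 and its methylene end C6. C3 bears only a hydrogen, and C6 only its two hydrogens. Counting round from C6 through C9, O1, C4 and C2 to C3 gives six atoms, and these are the reacting atoms that make up the ring of the transition state. The product is `Cc1ccc([CH:4]=[C:2]=[CH:3][CH2:6][CH:9]=[O:1])cc1`, an allene with an aldehyde two carbons further along the chain.

The bond changes can be read off the two drawings. C6-C3 forms and O1-C4 breaks. C9-O1 rises to a double bond, and C4-C2 rises to a double bond as well. C6-C9 drops to a single bond. The triple bond of the alkyne ends up as the second double bond of the allene.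

What would one expect from the structures alone? The forecaster pictured one continuous cyclic motion, and it expected no intermediate on the way. The forecaster reasoned that the breaking bond is benzylic, so that positive character growing at C4 could be spread into the methyl-bearing ring. It thought that the oxygen, on its way to a carbonyl, would be a good seat for negative character. The two carbons of the new bond should get no such help, in the forecaster's view, and building the allene was expected to cost something. The forecaster concluded that the carbon-oxygen bond would stretch before the carbon-carbon bond closes. The forecaster judged that bond making would still be under way at the saddle point, so it guessed a central transition state. For the height, the forecaster assumed that the aryl group should bring the barrier below that of plain aliphatic relatives.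

Now to the computed path, with two conventions to fix at the outset. For the energies, what follows is electronic energy at B3LYP-D3(BJ)/def2-SVP in the gas phase wherever nothing else is named, with each barrier counted from the minimum at the reactant end of the path. For the bonds, the bond orders are of Wiberg's kind, in the IAO basis.

The place to look near the reactant end is the gap between the two carbon termini and the ether bond at C4: at 4% of the stretch of the path in which the bonds change the electronic energy at B3LYP-D3(BJ)/def2-SVP in the gas phase is 12.5 kcal/mol above the minimum at the reactant end of the path, with C6-C3 at 2.79 Å (bond order 0.03), O1-C4 at 1.49 Å (0.85). The same two distances are worth checking again just past the top of the hill, where at 48% of that stretch the energy is 21.8 kcal/mol, with C6-C3 at 2.33 Å (bond order 0.34), O1-C4 at 2.01 Å (0.31).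

On the number of stages, the blind forecast that the path would run in one stage holds: along the path the bonds change in one stage. The sequence of the two sigma bonds: the forecast that O1-C4 would change before C6-C3 along the path holds: along the path C6-C3 lags behind O1-C4. The forecast that the transition state would be central does not hold: judged by how far the bond changes have come, the transition state is early.

How high is the hill? The path's own top amounts to a 22.9 kcal/mol barrier in electronic energy above the minimum at the reactant end of the path at B3LYP-D3(BJ)/def2-SVP in the gas phase. A single-point energy on the same geometries yields a 29.6 kcal/mol barrier in electronic energy above the minimum at the reactant end of the path at ωB97M-V/def2-TZVP//B3LYP-D3(BJ)/def2-SVP in the gas phase. As for the height at the level of the geometry, the blind forecast of 28.0 kcal/mol for the barrier in electronic energy above the minimum at the reactant end of the path at B3LYP-D3(BJ)/def2-SVP in the gas phase was 5.1 kcal/mol too high.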